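`C/[N+:8]([O-:7])=[N:2]/C(F)(F)F.CO[C:4]#[CH:1]`

The nitrogen N8 of `C/[N+:8]([O-:7])=[N:2]/C(F)(F)F` carries a methyl group and the oxygen O7, and it is joined by a double bond to N2, which carries a trifluoromethyl group. As drawn, N8 bears a formal positive charge and O7 a formal negative charge. O7 has no bond other than the one to N8, and N2 has only the trifluoromethyl group besides N8. The three atoms O7, N8 and N2 therefore make up a chain with O7 and N2 as its ends. The other molecule, `CO[C:4]#[CH:1]`, is an alkyne with two different ends: C4 carries a methoxy group through its oxygen, and C1 carries one hydrogen.

The drawn product, `CO[C:4]1=[CH:1][N:2](C(F)(F)F)[N:8](C)[O:7]1`, shows how the two molecules are joined. Its five-membered ring contains C1, C4, O7, N8 and N2. Two bonds form, N2-C1 and O7-C4, so each end of the chain is tied to one end of the alkyne. N2-N8 drops to a single bond, and the triple bond between C1 and C4 appears as a double bond in the ring. C4 now holds two oxygens, O7 and that of the methoxy group, while C1 keeps its hydrogen and is bonded to N2. The methyl group stays on N8 and the trifluoromethyl group on N2. The product is drawn without formal charges. None of the bonds to the three groups is among those that change.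

Three questions are open. How high is the barrier of this step? Where along the path does the transition state lie? And do the two new bonds change together, or one after the other?

What follows is electronic energy at B3LYP-D3(BJ)/def2-SVP in the gas phase wherever nothing else is named, with each barrier counted from the complex of the two partners. In addition, the bond orders are of Wiberg's kind, in the IAO basis. In the calculation, the path runs in one stage. The transition state of this path has a barrier of 24.6 kcal/mol in electronic energy above the complex of the two partners at B3LYP-D3(BJ)/def2-SVP in the gas phase. Beside it stands a barrier of 29.3 kcal/mol in electronic energy above the complex of the two partners at ωB97M-V/def2-TZVP//B3LYP-D3(BJ)/def2-SVP in the gas phase. As for its place, the transition state lies at 40% of the stretch of the path in which the bonds change. Judged by how far the bond changes have come, the transition state is early.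

The next thing to look at is the pair of gaps that close the ring, the one between N2 and C1 and the one between O7 and C4. 51% into the stretch of the path in which the bonds change, the electronic energy at B3LYP-D3(BJ)/def2-SVP in the gas phase stands at 22.6 kcal/mol above the complex of the two partners; N2-C1 is 1.96 Å long (bond order 0.52), O7-C4 is 2.04 Å long (0.43). Each of the two bonds also has its own midpoint along the path: N2-C1 reaches half of its change at 49% of the stretch of the path in which the bonds change, and O7-C4 reaches half of its change at 58% of that stretch. What remains to be looked at is the product end of the stretch, with the same two bonds in the ring that the product draws. 98% into the stretch of the path in which the bonds change, the electronic energy at B3LYP-D3(BJ)/def2-SVP in the gas phase stands at 27.4 kcal/mol below the complex of the two partners; N2-C1 is 1.51 Å long (bond order 0.95), O7-C4 is 1.48 Å long (0.94).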